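`C=[CH:5][NH:7]C.N[CH:6]=[O:3]`

N7 of the first molecule carries a vinyl group, a methyl group and one hydrogen, and C6 of the second carries an amino group, one hydrogen and a double bond to O3. The step is drawn as `C=[CH:5][NH:7]C.N[CH:6]=[O:3]>>C=[CH:5][O:3][CH:6](N)[NH:7]C`. Its class: steps of two public data sets, computed anew, in which bonds between the same elements form, break and change their order in the same pattern. The first molecule is an enamine, a secondary amine whose nitrogen stands directly on a carbon-carbon double bond. The second is formamide. The vinyl group is joined to N7 through C5, and C5 bears one hydrogen and the double bond to a terminal methylene end. That double bond stands unchanged on both sides of the arrow, as do the methyl group on N7 and the amino group on C6. Two bonds form and one breaks. N7-C5 breaks, and the vinyl group comes away from the nitrogen. N7-C6 forms, joining that nitrogen to the amide carbon. C5-O3 forms, joining the vinyl carbon to the amide oxygen. C6-O3 drops to a single bond. The hydrogen on N7 and the hydrogen on C6 stay where they are, and the methylene end takes no part in the bond changes. At the saddle point the reacting atoms N7, C5, O3 and C6 form a ring of four atoms. The product is new in two places: O3 now bears the vinyl group and C6, as the oxygen of a vinyl ether, and C6 now bears O3, N7, the amino group and one hydrogen, with no double bond left on it. On geometries from B3LYP-D3(BJ)/def2-SVP throughout: electronic energies in the gas phase, with barriers from the separated molecules. This step's barrier is 65.3 kcal/mol at B3LYP/def2-SVP and 60.9 kcal/mol at B3LYP-D3(BJ)/def2-SVP: it moves by -4.4 kcal/mol. Its class, 121 steps computed alike, has a median of -5.4 kcal/mol for that change, with eight of ten from -7.3 kcal/mol to -4.1 kcal/mol: this step lies inside that span. A next step of this class computed alike: its barrier at B3LYP/def2-SVP plus the class's median, give or take 1.9 kcal/mol, is what to expect at B3LYP-D3(BJ)/def2-SVP: it held in eight of ten or more of these steps. For this step too the sum came within the allowance: 59.9 kcal/mol, 1.0 kcal/mol from its barrier at B3LYP-D3(BJ)/def2-SVP; taken as it is, the barrier at B3LYP/def2-SVP misses that at B3LYP-D3(BJ)/def2-SVP by 4.4 kcal/mol; this step is itself among the 121 steps counted.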